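`CC(=O)[C:8](C)=[N+:9]=[N-:1].COC(=O)C[C:2]#[CH:7]>>COC(=O)C[C:2]1=[CH:7][N:1]=[N:9][C@:8]1(C)C(C)=O`

`CC(=O)[C:8](C)=[N+:9]=[N-:1].FC(F)[C:2]#[CH:7]>>CC(=O)[C@:8]1(C)[N:9]=[N:1][CH:7]=[C:2]1C(F)F`

Each of the two reactions drawn here, read from left to right, is a 1,3-dipolar cycloaddition of a diazo compound to an alkyne.

The single change between the two structures is the group on C2 of the alkyne. In the (methoxycarbonyl)methyl member that group is a methylene carrying a methyl ester; in the difluoromethyl member it is a carbon bearing two fluorine atoms and one hydrogen. C2 is an atom that gains a bond in the reaction, and the changed group stands directly on it. Each alkyne is terminal, with its hydrogen on C7. The other partner is the same in both members: a diazo ketone whose carbon C8 carries a methyl group and an acetyl group and is joined to the central nitrogen N9, with N1 as the terminal nitrogen. Two bonds form, C8-C2 and N1-C7, and no bond breaks as drawn. C8-N9 drops to a single bond, and C2-C7, a triple bond in the alkyne, is a double bond in the product. Each product holds a ring of five atoms, in the sequence C8, N9, N1, C7, C2, with one double bond between N9 and N1 and another between C7 and C2. C8 keeps its methyl and acetyl groups as a ring atom with four single bonds.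

Which barrier is the lower is said only for gaps over 1.0 kcal/mol; one set of geometries, from B3LYP-D3(BJ)/def2-SVP, serves both levels; the zero of both barriers is the separated molecules; all barriers here are electronic energies in the gas phase.

The (methoxycarbonyl)methyl member comes to a barrier of 20.8 kcal/mol at B3LYP/def2-SVP, the difluoromethyl member to one of 17.7 kcal/mol: the two lie 3.1 kcal/mol apart, and the difluoromethyl member has the lower barrier.

For the (methoxycarbonyl)methyl member the barrier at B3LYP-D3(BJ)/def2-SVP is 9.9 kcal/mol, for the difluoromethyl member it is 9.4 kcal/mol; with 0.5 kcal/mol between the two, the barriers are too close to call.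

The change from B3LYP/def2-SVP to B3LYP-D3(BJ)/def2-SVP moves the (methoxycarbonyl)methyl member's barrier by -10.9 kcal/mol and the difluoromethyl member's by -8.3 kcal/mol: the gap (the difluoromethyl member's barrier less the (methoxycarbonyl)methyl member's) goes from -3.1 kcal/mol to -0.5 kcal/mol and so moves by 2.6 kcal/mol.

With 327 pairs of 313 reactions of this class counted, a barrier's move has a median size of 6.9 kcal/mol, a gap's move one of 0.7 kcal/mol, and eight of ten gaps move by no more than 1.8 kcal/mol; 238 of the pairs have a gap that is called at B3LYP/def2-SVP: at B3LYP-D3(BJ)/def2-SVP the order is kept in 184 of these, turned round in 11 and too close to call in 43; this pair is one of those counted.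

Where a further pair of the class comes in, carry the gap over from B3LYP/def2-SVP to B3LYP-D3(BJ)/def2-SVP unchanged and allow 1.8 kcal/mol, which covers eight cases of ten; a barrier by itself moves by 6.9 kcal/mol in the median, at least twice as far as a gap (0.7 kcal/mol); how true either level is lies outside these numbers.

The gap of this pair moves by 2.6 kcal/mol, which lies beyond the 1.8 kcal/mol of eight in ten; the pair's order, called at B3LYP/def2-SVP, comes too close to call at B3LYP-D3(BJ)/def2-SVP.

How often such an estimate holds was counted on some computed cases of the class; for further cases it may hold less often.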